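In `Br[C:2]([CH:1]=[CH2:7])=[CH2:6].FC[CH:4]=[O:3]>>FC[C@H:4]1[CH2:7][CH:1]=[C:2](Br)[CH2:6][O:3]1` two bonds have to be made, C7-C4 and C6-O3. C4-O3 drops to a single bond. C7-C1 drops to a single bond, and so does C2-C6, while C1-C2 rises to a double bond. C6 and C7 are the two ends of the diene `[CH2:7]=[CH:1][C:2](=[CH2:6])Br`, and C4 and O3 are the carbonyl atoms of the aldehyde `[O:3]=[CH:4]CF`. The atoms C7, C4, O3, C6, C2 and C1 end up in a ring of six atoms.

What is changed between the two reactions? In the bromo member C2 carries a bromo group. In the dimethylcarbamoyl member the same atom carries a dimethylcarbamoyl group, as in the diene `[CH2:7]=[CH:1][C:2](=[CH2:6])C(=O)N(C)C`. The aldehyde stays as it was. C2 gains neither of the two new bonds. It is joined directly to C6, one end of C6-O3, and it stands two bonds from C7, one end of C7-C4.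

That leaves several things open. What does the swap on C2 do to the barrier? Does C6-O3, the new bond beside the group, look different at the transition state? Does C7-C4, the new bond at the other end of the diene? Does the step end in a different place?

The barrier comes first. Energies are given in electronic energy at ωB97M-V/def2-TZVP//B3LYP-D3(BJ)/def2-SVP in the gas phase and a barrier is counted from the separated molecules, unless something else is named. In the calculation, going from the bromo member to the dimethylcarbamoyl member lowers the barrier in electronic energy above the separated molecules at ωB97M-V/def2-TZVP//B3LYP-D3(BJ)/def2-SVP in the gas phase by 3.8 kcal/mol, from 23.3 kcal/mol to 19.5 kcal/mol.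

Now the transition states. In each member the reacting atoms form a ring of six atoms, and the shape is endo. The bond orders are of Wiberg's kind, in the IAO basis, at B3LYP-D3(BJ)/def2-SVP. The group stands beside C6, and the next bond to ask about is C6-O3. How long is it, and how much of its change in bond order has it made? The same two questions then go to C7-C4. The two members are about the same in the C7-C4 distance, the C6-O3 distance, the share of its change in bond order that C7-C4 has made and the share of its change in bond order that C6-O3 has made, all at the transition state.

Where on the path does each transition state stand? The transition state is central in both members.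

And where does the step end? For the two ring products, the reaction energy in electronic energy between the separate, relaxed molecules of the two sides at ωB97M-V/def2-TZVP//B3LYP-D3(BJ)/def2-SVP in the gas phase for the bromo member, -30.9 kcal/mol, and that for the dimethylcarbamoyl member, -31.7 kcal/mol, are about the same.

What about the barrier at the level that gave the geometries? The barrier in electronic energy above the separated molecules at B3LYP-D3(BJ)/def2-SVP in the gas phase for the bromo member, 17.0 kcal/mol, is higher than that for the dimethylcarbamoyl member, 11.9 kcal/mol.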